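Faced with `CC(C)(C)[O-:9].N#Cc1ccc([CH2:3][Br:4])cc1>>CC(C)(C)[O:9][CH2:3]c1ccc(C#N)cc1.[Br-:4]`, the forecaster pictured O9 going in at C3 from the side opposite Br4. As drawn, from left to right, this step is a bimolecular nucleophilic substitution of an alkyl halide by an anion. Partner A is `CC(C)(C)[O-:9]`, which bears O9, and partner B is `N#Cc1ccc([CH2:3][Br:4])cc1`, which bears C3 and Br4. Let us read the board together: O9 carries the formal negative charge and is bonded to a tert-butyl carbon, while C3 is a methylene carbon joined to the ring and to Br4, with the cyano group across the ring. Two bonds change: O9-C3 forms and C3-Br4 breaks.

The forecaster judged the approach to C3 open, with the carbon primary and benzylic. It expected the ring to ease the flattened carbon through its pi system. The forecaster reasoned that the cyano group should draw density from the ring and help a little. The tert-butyl group on oxygen should cost a little, and the anion should still be strongly reactive. Bromide should be a good leaving group with a weak bond to carbon. The forecaster concluded that a real barrier should remain on the electronic surface. For the geometry, we would follow the same line of thought. The forecaster pictured C3-Br4 stretched at the transition state, while it expected O9-C3 to be still long. The forecaster concluded that the transition state should be early, since the new bond would be far from formed and the old one would be only partly stretched.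

Let us now wipe the right half of the board and write what the calculation holds, beginning with the terms for every energy. Unless something else is named, an energy here is an electronic energy at ωB97M-V/def2-TZVP on geometries from B3LYP-D3(BJ)/ma-def2-SVP (with p functions on hydrogen) in a conductor-like polarizable continuum model of acetonitrile, and a barrier is counted from the separated molecules; the geometries were optimised in that medium too. Across the whole step we write a reaction energy in electronic energy between the separate, relaxed molecules of the two sides at ωB97M-V/def2-TZVP//B3LYP-D3(BJ)/ma-def2-SVP (with p functions on hydrogen) in a conductor-like polarizable continuum model of acetonitrile that comes to -54.6 kcal/mol. For the saddle point the calculation gives a barrier in electronic energy above the complex of the two partners at ωB97M-V/def2-TZVP//B3LYP-D3(BJ)/ma-def2-SVP (with p functions on hydrogen) in a conductor-like polarizable continuum model of acetonitrile that comes to 4.2 kcal/mol. Beside it we write a barrier in electronic energy above the separated molecules at ωB97M-V/def2-TZVP//B3LYP-D3(BJ)/ma-def2-SVP (with p functions on hydrogen) in a conductor-like polarizable continuum model of acetonitrile that comes to 0.7 kcal/mol. The blind forecast of 13.0 kcal/mol for the barrier in electronic energy above the separated molecules at ωB97M-V/def2-TZVP//B3LYP-D3(BJ)/ma-def2-SVP (with p functions on hydrogen) in a conductor-like polarizable continuum model of acetonitrile was 12.3 kcal/mol too high.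

Now the geometry, one bond at a time. The forming bond gives two entries for the board: O9-C3 at 1.41 Å at the product end of the path, and O9-C3 at 2.48 Å at the transition state. The forecast of 2.05 Å for O9-C3 was 0.43 Å too short. On the bond that breaks we write C3-Br4 at 2.01 Å at the reactant end of the path and C3-Br4 at 2.21 Å at the transition state. The forecast of 2.45 Å for C3-Br4 was 0.24 Å too long.

What do the two partners bring to this encounter? We put up the frontier orbitals, with the HOMO of partner A at -4.8 eV at B3LYP-D3(BJ)/ma-def2-SVP (with p functions on hydrogen) and the LUMO of partner B at -2.2 eV at B3LYP-D3(BJ)/ma-def2-SVP (with p functions on hydrogen). The gap from the HOMO of partner B to the LUMO of partner A at B3LYP-D3(BJ)/ma-def2-SVP (with p functions on hydrogen), 7.7 eV, is larger than the gap from the HOMO of partner A to the LUMO of partner B at B3LYP-D3(BJ)/ma-def2-SVP (with p functions on hydrogen), 2.6 eV. And what does it cost each partner to take its shape at the saddle point? The electronic distortion energy of partner B at B3LYP-D3(BJ)/ma-def2-SVP (with p functions on hydrogen) in a conductor-like polarizable continuum model of acetonitrile, 4.2 kcal/mol, is larger than that of partner A, 0.1 kcal/mol. Against that stands an electronic interaction energy of -4.9 kcal/mol between the two distorted partners at the transition state at B3LYP-D3(BJ)/ma-def2-SVP (with p functions on hydrogen) in a conductor-like polarizable continuum model of acetonitrile.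

One convention comes next, for the electrons: bond orders are Wiberg bond orders in the IAO basis and charges are IAO charges, at B3LYP-D3(BJ)/ma-def2-SVP (with p functions on hydrogen). We pair each atom with its own starting value, and the oxygen shows O9 with a charge of -1.03 e at the reactant end of the path beside O9 with a charge of -0.87 e at the transition state. The central carbon shows C3 with a charge of -0.25 e at the reactant end of the path beside C3 with a charge of -0.16 e at the transition state. The bromine shows Br4 with a charge of -0.13 e at the reactant end of the path beside Br4 with a charge of -0.39 e at the transition state. Counted by molecule, partner A has given up 0.20 e of charge at the transition state, and partner B has taken up 0.20 e of charge at the transition state.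

How far have the bonds themselves come? The optimised structure has O9-C3 with a bond order of 0.16 at the transition state and C3-Br4 with a bond order of 0.68. O9-C3 stands at 16% of its change in bond order, and C3-Br4 stands at 27% of its change in bond order. On average the two forming and breaking bonds stand at 22% of their change in bond order. And where on the path does the saddle point stand? The blind forecast that the transition state would be early holds: the saddle point is early.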